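`c1(cccc(F)c1)CNc1nn[n:5]c2c(C(=O)N)cccc12.[CH2:1]([Br:7])c1ccc(cc1)F`

N5-C1 and C1-Br7 are the two bonds in play in `c1(cccc(F)c1)CNc1nn[n:5]c2c(C(=O)N)cccc12.[CH2:1]([Br:7])c1ccc(cc1)F>>c1(cccc(CNc2c3c([n+:5]([CH2:1]c4ccc(cc4)F)nn2)c(C(N)=O)ccc3)c1)F.[Br-:7]`: N5-C1 forms and C1-Br7 breaks. The change drawn is an SN2 attack on an alkyl halide by a pyridine-type nitrogen. The substrate has a six-membered ring with three nitrogens in a row, fused to a benzene ring that bears the amide group. Of those nitrogens, N5 is the one bonded to a fusion carbon. The fluorobenzyl bromide brings C1, a methylene carbon between its ring and Br7. Both reactants are neutral; the products are a cation with the formal plus charge on N5 and bromide.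

Note to self: one saddle point, several correct numbers for its barrier. Which kind of energy is being quoted? From what zero is it counted? How far apart do the numbers lie?

To fix terms, numbers mean gas-phase electronic energy, counted from the separate molecules, unless said otherwise. A neural network potential named OrbMol v2 provided both geometries and energies. This step carries a barrier of 32.9 kcal/mol above the isolated molecules, in electronic energy. The barrier belongs to one initial conformer.

The treatment of low modes after Grimme gives each vibration an entropy between that of a harmonic oscillator and that of a free rotor, the softer the vibration the closer to the rotor, while zero-point energy and enthalpy stay harmonic. With that treatment the step carries a barrier of 48.3 kcal/mol above the isolated molecules, in free energy (298 K and 1 atm, low modes after Grimme). The barrier counted from the separate molecules climbs by 15.4 kcal/mol when free energy replaces electronic energy.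

From where is the barrier counted? The separated molecules are one zero, the two partners held together the other. From the complex of the two partners the electronic barrier is 14.4 kcal/mol higher than from the separated molecules. The second figure for the electronic climb is a barrier of 47.3 kcal/mol above the complex of both partners, in electronic energy. Its free-energy counterpart is a barrier of 47.3 kcal/mol above the two partners' complex, in free energy. The potential mimics ωB97M-V in def2-TZVPD.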